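In `C[c:8]1o[c:7](O)[c:1](O)[cH:5]1>>C[C:8]12O[C:7]1(O)[C:1](O)=[CH:5]2` the bond to be made is C7-C8, and the bonds whose order changes are C7-C1, C1-C5 and C8-C5. Sorted by what happens to the bonds, this step stands with steps that start from one molecule, from a public data set, recomputed at one level, in which likewise a carbon-carbon bond forms, an aromatic carbon-carbon bond becomes a double bond, two aromatic carbon-carbon bonds become single bonds and two aromatic carbon-oxygen bonds become single bonds. For the class it counts which bonds change and which of them share an atom, nothing else in the molecule; no member has more than 10 non-hydrogen atoms. The reactant is a furan, a five-membered ring of C8, C5, C1, C7 and one oxygen, with the oxygen linking C7 and C8. C8 carries a methyl group, C7 and C1 each carry a hydroxy group, and C5 carries a hydrogen. As drawn with localised bonds, C7-C1 and C8-C5 are the two double bonds of the ring, and C1-C5 is the single bond between them. C7-C8 forms across the ring. C7-C1 drops to a single bond, C8-C5 drops to a single bond, and C1-C5 rises to a double bond. The product is a bicycle of two rings that share C7-C8: a four-membered carbocycle of C7, C1, C5 and C8, which holds the double bond, and a three-membered ring of C7, C8 and the oxygen. C7 now bears a hydroxy group, the oxygen, C1 and C8, and C8 bears a methyl group, the oxygen, C5 and C7. C1 and C5 are the two alkene carbons, with a hydroxy group on C1 and a hydrogen on C5. The two barriers are taken from the minimum at the reactant end of the path; one level serves throughout, B3LYP-D3(BJ)/def2-SVP, for geometries and harmonic frequencies too; free energies are for an ideal gas at 1 atm, 298.15 K; in this class one molecule passes through the saddle point. Zero-point energy, thermal enthalpy and entropy all change on the way up; the first two changes, and minus the temperature times the third, make the electronic barrier a free energy of activation. The electronic barrier of this step, 92.2 kcal/mol, becomes 89.9 kcal/mol in free energy: the correction amounts to -2.3 kcal/mol. The class is counted over 57 steps: their median correction is -2.7 kcal/mol, and four in five of them fall between -3.5 kcal/mol and -1.8 kcal/mol; the step told here lies inside that range. An estimate for a further step of the class: its electronic barrier with 2.7 kcal/mol taken off, give or take 0.9 kcal/mol; at least four counted steps in five bear that out. On this step the rule predicts 89.5 kcal/mol, the calculation finds 89.9 kcal/mol, 0.4 kcal/mol away, inside the margin.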